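How high is the barrier for this step, and which number should I call the barrier?

Start with the drawing: `Br[C:7]([CH:4]=[CH2:1])=[CH2:2].CC/[CH:8]=[N:6]/C>>CC[C@@H:8]1[CH2:2][C:7](Br)=[CH:4][CH2:1][N:6]1C`. Bromine sits on C7, an inner carbon of the diene, right next to the end carbon C2. The end carbons C1 and C2 carry only hydrogens. The imine carbon C8 bears an ethyl group, and N6 bears a methyl group. Two bonds form, C2-C8 and C1-N6. C7-C4 rises to a double bond, while C2-C7, C4-C1 and C8-N6 each drop to a single bond. The product contains a six-membered ring.

The step drawn here, read from left to right, is a hetero-Diels-Alder reaction of a diene with a heterodienophile.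

From the structures one would expect the imine to be a poor partner compared with an electron-poor alkene. The forecaster reasoned that no electron-withdrawing group on the imine would lower the orbital of the dienophile. The bromine was thought to shift the barrier only a little. The diene would also have to pay for adopting a planar cisoid arrangement. The forecaster concluded that the barrier would stand clearly above that of a simple diene with a simple alkene.

The forecaster reasoned that gaining two sigma bonds for three lost pi bonds would make the step strongly downhill. It thought that a carbon-nitrogen sigma bond would be weaker than a carbon-carbon one, and it expected a solidly exothermic step that would release less than an all-carbon case.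

Now for the convention behind every energy here: unless something else is named, barriers are counted from the separated molecules and given in electronic energy, in the gas phase, at ωB97M-V/def2-TZVP//B3LYP-D3(BJ)/def2-SVP. The climb comes out as a barrier of 22.7 kcal/mol in electronic energy above the separated molecules at ωB97M-V/def2-TZVP//B3LYP-D3(BJ)/def2-SVP in the gas phase. For the height of this climb, the blind forecast of 27.0 kcal/mol for the barrier in electronic energy above the separated molecules at ωB97M-V/def2-TZVP//B3LYP-D3(BJ)/def2-SVP in the gas phase lies 4.3 kcal/mol over the calculated value.

That is one number of several, and the kind of energy comes next. The first correction brings a barrier of 24.7 kcal/mol in electronic energy with zero-point energy above the separated molecules at ωB97M-V/def2-TZVP//B3LYP-D3(BJ)/def2-SVP in the gas phase. Next comes a barrier of 23.9 kcal/mol in enthalpy above the separated molecules at ωB97M-V/def2-TZVP//B3LYP-D3(BJ)/def2-SVP in the gas phase. The step to free energy brings a barrier of 37.8 kcal/mol in free energy (harmonic, 1 atm) above the separated molecules at ωB97M-V/def2-TZVP//B3LYP-D3(BJ)/def2-SVP in the gas phase.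

The treatment of low modes after Grimme places each vibration's entropy between that of a harmonic oscillator and that of a free rotor, the softer the vibration the closer to the rotor, while zero-point energy and enthalpy stay harmonic. With that treatment the saddle point stands at a barrier of 38.5 kcal/mol in free energy (low modes after Grimme, 1 atm) above the separated molecules at ωB97M-V/def2-TZVP//B3LYP-D3(BJ)/def2-SVP in the gas phase. Changing the standard state brings a barrier of 35.9 kcal/mol in free energy (harmonic, 1 M) above the separated molecules at ωB97M-V/def2-TZVP//B3LYP-D3(BJ)/def2-SVP in the gas phase. The low-mode counterpart is a barrier of 36.6 kcal/mol in free energy (low modes after Grimme, 1 M) above the separated molecules at ωB97M-V/def2-TZVP//B3LYP-D3(BJ)/def2-SVP in the gas phase.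

The level of theory is the last thing to vary. Keeping the structures of the saddle point and of the minima on both sides as B3LYP-D3(BJ)/def2-SVP gave them, the barrier in electronic energy above the separated molecules in the gas phase is 16.9 kcal/mol at B3LYP-D3(BJ)/def2-SVP, 26.2 kcal/mol at B3LYP/6-31G(d), 16.6 kcal/mol at B3LYP-D3(BJ)/6-31G(d), 20.5 kcal/mol at B3LYP-D3(BJ)/def2-TZVP and 22.7 kcal/mol at ωB97M-V/def2-TZVP.

Each shift can be read against the level that supplied the geometry. Set against B3LYP-D3(BJ)/def2-SVP, B3LYP/6-31G(d)//B3LYP-D3(BJ)/def2-SVP raises the barrier, counted from the separated molecules, by 9.3 kcal/mol; both barriers are in electronic energy in the gas phase. Set against B3LYP-D3(BJ)/def2-SVP, B3LYP-D3(BJ)/6-31G(d)//B3LYP-D3(BJ)/def2-SVP moves the barrier, counted from the separated molecules, by 0.3 kcal/mol: the two values count as about the same; both barriers are in electronic energy in the gas phase. Set against B3LYP-D3(BJ)/def2-SVP, B3LYP-D3(BJ)/def2-TZVP//B3LYP-D3(BJ)/def2-SVP raises the barrier, counted from the separated molecules, by 3.6 kcal/mol; both barriers are in electronic energy in the gas phase.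

Now to where the step leads. The step ends with a reaction energy of -32.3 kcal/mol in electronic energy between the minima at the two ends of the path at ωB97M-V/def2-TZVP//B3LYP-D3(BJ)/def2-SVP in the gas phase. It also carries a reaction energy of -31.4 kcal/mol in electronic energy between the minima at the two ends of the path at B3LYP-D3(BJ)/def2-SVP in the gas phase. It likewise has a reaction energy of -34.0 kcal/mol in electronic energy between the separate, relaxed molecules of the two sides at ωB97M-V/def2-TZVP//B3LYP-D3(BJ)/def2-SVP in the gas phase. The blind forecast of -28.0 kcal/mol for the reaction energy in electronic energy between the separate, relaxed molecules of the two sides at ωB97M-V/def2-TZVP//B3LYP-D3(BJ)/def2-SVP in the gas phase lies 6.0 kcal/mol over the calculated value.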